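Question: how high is the barrier of this step at each level of theory, and how far does each number lie from the one at the level of the geometry? In `C/[N:2]=[N+:4](\C)[N-:6]c1cc(F)cc(F)c1.Br[C:7]#[CH:8]>>C[N:2]1[N:4](C)[N:6](c2cc(F)cc(F)c2)[C:7](Br)=[CH:8]1`, N2 and N4 each carry a methyl group, N6 carries a phenyl ring with two fluorine atoms, C7 carries bromine and C8 carries hydrogen. As drawn, from left to right, this step is a 1,3-dipolar cycloaddition of an azimine to an alkyne. Two bonds form, N2-C8 and N6-C7, so the bromine-bearing carbon ends up on the nitrogen with the phenyl ring. N2-N4 drops to a single bond, and C8-C7 drops to a double bond. At the saddle point the reacting atoms form a ring of five atoms.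

The saddle point and the minima on both sides were optimised at B3LYP-D3(BJ)/def2-SVP, and every other level here is a single point on those geometries. How high is the barrier at that level, and what does each further level give? Unless something else is named, an energy here is an electronic energy at B3LYP-D3(BJ)/def2-SVP in the gas phase, and a barrier is counted from the separated molecules. The calculation gives a barrier of 10.9 kcal/mol in electronic energy above the separated molecules at B3LYP-D3(BJ)/def2-SVP in the gas phase. For the whole step it has a reaction energy of -59.0 kcal/mol in electronic energy between the separate, relaxed molecules of the two sides at B3LYP-D3(BJ)/def2-SVP in the gas phase.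

What remains once the dispersion term is left out, with the basis set kept? On those geometries the calculation yields a barrier of 20.5 kcal/mol in electronic energy above the separated molecules at B3LYP/def2-SVP//B3LYP-D3(BJ)/def2-SVP in the gas phase. Beside it stands a reaction energy of -50.1 kcal/mol in electronic energy between the separate, relaxed molecules of the two sides at B3LYP/def2-SVP//B3LYP-D3(BJ)/def2-SVP in the gas phase. At B3LYP-D3(BJ)/def2-SVP, in electronic energy, the D3(BJ) dispersion term lowers the barrier, counted from the separated molecules, by 9.6 kcal/mol.

Now a second basis set, first with the dispersion term in place. Here the saddle point comes out with a barrier of 9.6 kcal/mol in electronic energy above the separated molecules at B3LYP-D3(BJ)/6-31G(d)//B3LYP-D3(BJ)/def2-SVP in the gas phase. The step as a whole has a reaction energy of -59.5 kcal/mol in electronic energy between the separate, relaxed molecules of the two sides at B3LYP-D3(BJ)/6-31G(d)//B3LYP-D3(BJ)/def2-SVP in the gas phase. Going from B3LYP-D3(BJ)/def2-SVP to B3LYP-D3(BJ)/6-31G(d)//B3LYP-D3(BJ)/def2-SVP, in electronic energy in the gas phase, lowers the barrier, counted from the separated molecules, by 1.3 kcal/mol.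

And with that basis set and the dispersion term left out? On the same geometries the result is a barrier of 19.2 kcal/mol in electronic energy above the separated molecules at B3LYP/6-31G(d)//B3LYP-D3(BJ)/def2-SVP in the gas phase. The whole step comes to a reaction energy of -50.5 kcal/mol in electronic energy between the separate, relaxed molecules of the two sides at B3LYP/6-31G(d)//B3LYP-D3(BJ)/def2-SVP in the gas phase. Going from B3LYP-D3(BJ)/def2-SVP to B3LYP/6-31G(d)//B3LYP-D3(BJ)/def2-SVP, in electronic energy in the gas phase, raises the barrier, counted from the separated molecules, by 8.3 kcal/mol.

A third basis set follows, again with the dispersion term. The calculation now has a barrier of 14.5 kcal/mol in electronic energy above the separated molecules at B3LYP-D3(BJ)/def2-TZVP//B3LYP-D3(BJ)/def2-SVP in the gas phase. For the whole step there is a reaction energy of -51.5 kcal/mol in electronic energy between the separate, relaxed molecules of the two sides at B3LYP-D3(BJ)/def2-TZVP//B3LYP-D3(BJ)/def2-SVP in the gas phase. Going from B3LYP-D3(BJ)/def2-SVP to B3LYP-D3(BJ)/def2-TZVP//B3LYP-D3(BJ)/def2-SVP, in electronic energy in the gas phase, raises the barrier, counted from the separated molecules, by 3.6 kcal/mol.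

One further level remains, and it brings another functional. On those same geometries it yields a barrier of 16.5 kcal/mol in electronic energy above the separated molecules at M06-2X/def2-TZVP//B3LYP-D3(BJ)/def2-SVP in the gas phase. The step as a whole stands at a reaction energy of -56.2 kcal/mol in electronic energy between the separate, relaxed molecules of the two sides at M06-2X/def2-TZVP//B3LYP-D3(BJ)/def2-SVP in the gas phase. Going from B3LYP-D3(BJ)/def2-SVP to M06-2X/def2-TZVP//B3LYP-D3(BJ)/def2-SVP, in electronic energy in the gas phase, raises the barrier, counted from the separated molecules, by 5.6 kcal/mol.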